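On seeing `[CH2:1]=[C:9](/[CH:8]=[CH:6]/c1ccc(c(c1)N)OC)c1cc(OC)c(c(OC)c1)OC.C[CH:2]C>>c1(cc([C:9]([CH2:1][CH:2](C)C)/[CH:8]=[CH:6]/c2cc(N)c(OC)cc2)cc(c1OC)OC)OC` the forecaster thought that the isopropyl radical would attack the terminal methylene carbon C1 of the alkene.

As drawn, the step is an attack of a carbon radical at the unsubstituted end of a vinyl arene.

In the substrate C9 bears the methylene C1, a ring with three methoxy groups, and C8. C8 is doubly bonded to C6, which carries a second ring with an amino and a methoxy group. C1-C2 is the one bond that forms between the partners, and C1-C9 becomes a single bond. The drawn product has its radical centre on C9.

The forecaster reasoned that the radical at C9 would be tertiary and strongly stabilised. It thought that delocalisation would run through the C8-C6 alkene into the aminomethoxyphenyl ring, and that the trimethoxyphenyl ring would add benzylic stabilisation. A carbon-carbon sigma bond replacing a pi bond should make the step clearly exothermic, and the large delocalised radical should add to that. Such a favourable step should have an early transition state, with the forming bond long and C1 only slightly pyramidalised. The forecaster judged that the methoxy and amino groups would give no polar acceleration, since the acceptor would not be electron-poor. It reasoned that the extended conjugation would lower the barrier relative to ethylene or simple styrene. The forecaster expected little penalty at a terminal methylene, and it thought the two methyl groups on C2 would add only a small one. The forecaster pictured the radical bound by dispersion to the large aromatic substrate before any bond formed. It reasoned that part of that contact would be lost at the saddle point, and that the barrier from that bound pair should exceed the small intrinsic value for separated partners.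

Counting starts at the complex of both partners, in gas-phase electronic energy. The origin of both geometries and energies is OrbMol v2, which is a neural network potential.

This step has a barrier of 3.8 kcal/mol. The blind guess of 6.0 kcal/mol for the barrier lay 2.2 kcal/mol too high. The step as a whole shows a reaction energy that comes to -38.3 kcal/mol from the first minimum to the last. Just one starting conformer and arrangement of the partners was followed.

The carbon chain from C1 to C6 shows C1-C9 at 1.34 Å at the path's reactant end, a C9-C8 distance of 1.47 Å at the path's start and a C8-C6 distance of 1.33 Å at the path's start. The same chain shows a C1-C9 distance of 1.51 Å at the product end of the path, a C9-C8 distance of 1.38 Å at the end of the path and a C8-C6 distance of 1.40 Å at the product end. The new bond has C1-C2 of length 1.55 Å at the path's end. The same chain then shows C1-C9 of length 1.36 Å at the saddle point, a C9-C8 distance of 1.46 Å in the transition structure and a C8-C6 distance of 1.34 Å at the transition state. The bond between the partners shows C1-C2 of length 2.42 Å at the saddle. The guess of 2.35 Å for C1-C2 was 0.07 Å too short. The potential approximates ωB97M-V/def2-TZVPD.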